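`COC(=O)[C:1]1=[C:9](C(F)(F)F)[CH2:8][C:3](=O)[O:5][CH2:6]1`

How high is the barrier for this ring to lose carbon dioxide, and how much does that number depend on the level of theory?

Let us begin with the ring as drawn, a six-membered ring with one double bond, between C1 and C9. C1 carries the ester group and C9 carries the trifluoromethyl group. Next to C9 sits the methylene carbon C8, and next to C1 sits the methylene carbon C6. The remaining two ring atoms are the carbonyl carbon C3, bonded to C8, and the ring oxygen O5, which links C3 to C6.

The reaction as drawn is `COC(=O)[C:1]1=[C:9](C(F)(F)F)[CH2:8][C:3](=O)[O:5][CH2:6]1>>COC(=O)[C:1]([C:9](C(F)(F)F)=[CH2:8])=[CH2:6].O=[C:3]=[O:5]`. Two ring bonds break, C8-C3 and C6-O5. C8-C9 rises to a double bond, and C1-C6 rises to a double bond as well. C9-C1 drops to a single bond, and O5-C3 rises to a double bond inside the departing carbon dioxide.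

The step drawn here, read from left to right, is a retro-hetero-Diels-Alder loss of carbon dioxide from a 3,6-dihydro-2-pyranone to a diene.

That leaves two open questions. How high does the saddle point lie above the ring, and what is the energy of the step as a whole? A third follows from your own question: how far do those numbers shift from one level to another?

The level is B3LYP-D3(BJ)/def2-SVP in the gas phase and the energies are given in electronic energy, unless something else is named; a barrier is counted from the reactant at its lowest located minimum. The saddle point and the minima on both sides were optimised at B3LYP-D3(BJ)/def2-SVP, and every further level here is a single point on those geometries.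

The climb from the ring to the saddle point comes out as a 42.2 kcal/mol barrier in electronic energy above the reactant at its lowest located minimum at B3LYP-D3(BJ)/def2-SVP in the gas phase. For the step as a whole, the calculation has a reaction energy in electronic energy between the separate, relaxed molecules of the two sides at B3LYP-D3(BJ)/def2-SVP in the gas phase that comes to 2.2 kcal/mol.

The next level leaves out the dispersion term and changes the basis set. It yields a 42.1 kcal/mol barrier in electronic energy above the reactant at its lowest located minimum at B3LYP/6-31G(d)//B3LYP-D3(BJ)/def2-SVP in the gas phase. The step as a whole comes with a reaction energy in electronic energy between the separate, relaxed molecules of the two sides at B3LYP/6-31G(d)//B3LYP-D3(BJ)/def2-SVP in the gas phase that comes to -1.3 kcal/mol. In electronic energy in the gas phase, the change from B3LYP-D3(BJ)/def2-SVP to B3LYP/6-31G(d)//B3LYP-D3(BJ)/def2-SVP moves the barrier, counted from the reactant at its lowest located minimum, by 0.1 kcal/mol, which counts as about the same.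

Now put the dispersion term back on that same basis set. This level yields a 41.2 kcal/mol barrier in electronic energy above the reactant at its lowest located minimum at B3LYP-D3(BJ)/6-31G(d)//B3LYP-D3(BJ)/def2-SVP in the gas phase. Its counterpart for the whole step is a reaction energy in electronic energy between the separate, relaxed molecules of the two sides at B3LYP-D3(BJ)/6-31G(d)//B3LYP-D3(BJ)/def2-SVP in the gas phase that comes to 3.1 kcal/mol.

Now we change the functional and keep the basis set of the geometry's own level. The climb here is a 47.6 kcal/mol barrier in electronic energy above the reactant at its lowest located minimum at PBE0-D3(BJ)/def2-SVP//B3LYP-D3(BJ)/def2-SVP in the gas phase. The step as a whole comes with a reaction energy in electronic energy between the separate, relaxed molecules of the two sides at PBE0-D3(BJ)/def2-SVP//B3LYP-D3(BJ)/def2-SVP in the gas phase that comes to 9.2 kcal/mol. In electronic energy in the gas phase, the change from B3LYP-D3(BJ)/def2-SVP to PBE0-D3(BJ)/def2-SVP//B3LYP-D3(BJ)/def2-SVP raises the barrier, counted from the reactant at its lowest located minimum, by 5.3 kcal/mol.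

The last level differs from the geometry's own in both functional and basis set. Here the climb is a 46.7 kcal/mol barrier in electronic energy above the reactant at its lowest located minimum at ωB97X-D/6-311+G(d,p)//B3LYP-D3(BJ)/def2-SVP in the gas phase. The step as a whole comes with a reaction energy in electronic energy between the separate, relaxed molecules of the two sides at ωB97X-D/6-311+G(d,p)//B3LYP-D3(BJ)/def2-SVP in the gas phase that comes to -1.5 kcal/mol. In electronic energy in the gas phase, the change from B3LYP-D3(BJ)/def2-SVP to ωB97X-D/6-311+G(d,p)//B3LYP-D3(BJ)/def2-SVP raises the barrier, counted from the reactant at its lowest located minimum, by 4.5 kcal/mol.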